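Student: How high is the barrier of this step, and how far does that number differ from one level of theory to another?

Tutor: Start with the drawing, because everything else hangs on it: `C/[N:9]=[N+:4](\C)[N-:3]C(=O)C(F)(F)F.C/[CH:7]=[CH:1]/CC#N>>C[N:9]1[N:4](C)[N:3](C(=O)C(F)(F)F)[C@H:1](CC#N)[C@H:7]1C`. The chain of three nitrogens runs N9, N4, N3. N9 carries a methyl group, the middle atom N4 carries a methyl group and the positive charge, and N3 carries the negative charge and a carbonyl group bearing a trifluoromethyl group. On the alkene, C7 carries a methyl group, and C1 carries a methylene group that ends in a cyano group.

Now compare the two sides. Two bonds form, N9-C7 and N3-C1. N9-N4 drops to a single bond, and C7-C1 drops to a single bond. The product holds a five-membered ring made of N9, N4, N3, C1 and C7.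

As drawn, from left to right, this step is a 1,3-dipolar cycloaddition of an azimine to an alkene.

The saddle point and the minima on both sides were optimised at B3LYP-D3(BJ)/def2-SVP. At the saddle point the reacting atoms form a ring of five atoms, and its shape is exo. Two questions are open now. How high does the saddle point stand? And what do other levels give on those structures?

Unless something else is named, an energy here is an electronic energy at B3LYP-D3(BJ)/def2-SVP in the gas phase, and a barrier is counted from the separated molecules. For this step the calculation arrives at a barrier of 0.9 kcal/mol in electronic energy above the separated molecules at B3LYP-D3(BJ)/def2-SVP in the gas phase. Between the two sides lies a -49.3 kcal/mol reaction energy in electronic energy between the separate, relaxed molecules of the two sides at B3LYP-D3(BJ)/def2-SVP in the gas phase.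

What happens if the count starts from the complex of the two partners instead? That count gives a barrier of 15.8 kcal/mol in electronic energy above the complex of the two partners at B3LYP-D3(BJ)/def2-SVP in the gas phase. Counted from the complex of the two partners the barrier in electronic energy at B3LYP-D3(BJ)/def2-SVP in the gas phase is 14.9 kcal/mol higher than counted from the separated molecules. One caution: in a basis of this size each partner borrows the other's basis functions once the two are close, which lowers the complex and the transition state by a few kcal/mol against the separated molecules (basis-set superposition).

Now for the other levels, each a single point on the structures we already have. Take B3LYP/def2-SVP next, with its basis set unchanged. Here the step has a barrier of 13.5 kcal/mol in electronic energy above the separated molecules at B3LYP/def2-SVP//B3LYP-D3(BJ)/def2-SVP in the gas phase. Between the two sides this level places a -37.7 kcal/mol reaction energy in electronic energy between the separate, relaxed molecules of the two sides at B3LYP/def2-SVP//B3LYP-D3(BJ)/def2-SVP in the gas phase. In electronic energy in the gas phase, the change from B3LYP-D3(BJ)/def2-SVP to B3LYP/def2-SVP//B3LYP-D3(BJ)/def2-SVP raises the barrier, counted from the separated molecules, by 12.6 kcal/mol.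

The remaining level is M06-2X/6-31G(d), which has a functional and a basis set of its own. What does it say about the same step? It yields a barrier of 3.8 kcal/mol in electronic energy above the separated molecules at M06-2X/6-31G(d)//B3LYP-D3(BJ)/def2-SVP in the gas phase. Between the two sides it places a -56.8 kcal/mol reaction energy in electronic energy between the separate, relaxed molecules of the two sides at M06-2X/6-31G(d)//B3LYP-D3(BJ)/def2-SVP in the gas phase. In electronic energy in the gas phase, the change from B3LYP-D3(BJ)/def2-SVP to M06-2X/6-31G(d)//B3LYP-D3(BJ)/def2-SVP raises the barrier, counted from the separated molecules, by 2.9 kcal/mol. Outside that comparison, ωB97M-V/def2-TZVP, which benchmarks usually find more accurate, gives this step a barrier of 9.0 kcal/mol above the separated molecules and a reaction energy of -49.7 kcal/mol on the same geometries.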